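Start at the reactant end of the path, where no bond has begun to change; the step as drawn, with its reacting atoms labelled, is `Fc1ccc([C@@H:4]([CH:2]=[CH2:5])[O:6][C:1](C(F)(F)F)=[NH:8])cc1>>Fc1ccc(/[CH:4]=[CH:2]\[CH2:5][NH:8][C:1](C(F)(F)F)=[O:6])cc1`.

The step drawn here, read from left to right, is a [3,3]-sigmatropic rearrangement of an allylic imidate to an amide (the Overman type).

The starting material, `[CH2:5]=[CH:2][C@@H:4]([O:6][C:1](=[NH:8])C(F)(F)F)c1ccc(F)cc1`, is one neutral molecule, and nothing joins it or leaves it on the way to the product, `[O:6]=[C:1]([NH:8][CH2:5]/[CH:2]=[CH:4]\c1ccc(F)cc1)C(F)(F)F`: both have the same atoms, connected differently. Take the left side atom by atom. C4 is a saturated carbon with four different partners: a hydrogen, a benzene ring with a fluorine para to C4, the vinyl group made of C2 and C5, and O6. As drawn, it is a stereocentre. O6 links C4 to C1. C1 has a single bond to O6, a double bond to N8 and a trifluoromethyl group. N8 carries one hydrogen. C2 has one hydrogen, and C5 is the methylene end of the alkene.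

Now the bonds. N8-C5 forms, joining the nitrogen to the end carbon of the vinyl group. O6-C4 breaks, cutting the oxygen from the carbon that bears the ring. In the imidate part, C1-O6 rises to a double bond and N8-C1 drops to a single bond. In the three-carbon chain, C4-C2 rises to a double bond and C2-C5 drops to a single bond. The nitrogen therefore ends up at the opposite end of that chain from where the oxygen started.

The product reads as follows. C1 is now the carbonyl carbon of an amide and still bears its trifluoromethyl group. N8 keeps its hydrogen and stands between C1 and C5. C5 is a methylene carbon bonded to N8 and C2. C4 keeps its hydrogen and the fluorinated ring, but it is now an alkene carbon and no longer a stereocentre. The new alkene is drawn cis, with the ring on C4 and C5 on C2 on the same side. At the saddle point, the reacting atoms O6, C1, N8, C5, C2 and C4 form a ring of six atoms, a chair.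

Counted from the minimum at the reactant end of the path, the energies are electronic, at B3LYP-D3(BJ)/def2-SVP in the gas phase; how far a bond has come is measured by the share made of its change in Wiberg bond order from end to end of the path. The step has a barrier of 28.3 kcal/mol and a reaction energy of -21.6 kcal/mol. The saddle point has N8-C5 at 2.33 Å (bond order 0.23) and O6-C4 at 2.06 Å (bond order 0.31). The 90 steps of its class, computed alike, have a median of 45% for how far the two forming and breaking bonds have come at the saddle point, and eight of ten lie between 43% and 48%; here it is 44% on the mean: this step lies at the lower edge of that span, within a point of its end. Cut in two at their median reaction energy, -19.1 kcal/mol, these steps stand so: the more downhill half has its saddle points at a median of 45%, the other half at 46%: within a point of each other: in this class the two halves do not part; this step is of the more downhill half. From class to class: of the 87 classes computed alike, the third whose median reaction energies are the most downhill (-107.9 kcal/mol to -31.5 kcal/mol) has its classes' saddle points at a median of 27%, the middle third 39%, the third at the uphill end (-9.5 kcal/mol to +39.7 kcal/mol) 51%; this step's class, at -19.1 kcal/mol, is of the middle third; for related steps textbooks know this direction, the more downhill the earlier the saddle point, as the Hammond postulate. Of every 100 steps of this step's class 0 have the bond in N8-C5's place further along at the saddle point, 92 the one in O6-C4's place, and in 8 the two are level or no call can be made; in this step O6-C4 is the further along. On a next step of this step's class allow for 3 points to either side of the class's median: eight of ten or more of its steps lie within that. On the same geometries the more reliable ωB97M-V/def2-TZVP gives this step a barrier of 35.6 kcal/mol. For steps of this kind ωB97M-V/def2-TZVP puts the reaction energy about 3 kcal/mol higher than B3LYP-D3(BJ)/def2-SVP does, which would make it about -19 kcal/mol for this step. At ωB97M-V/def2-TZVP the median reaction energy for this step's class would be about -16 kcal/mol in place of -19.1 kcal/mol.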